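A: If I quote a barrier for this step, how much of that number depends on the surroundings I name beside it?

B: Start from the reaction as drawn, `C[C:7](C)=[N+:4]=[N-:3].C/[CH:2]=[CH:9]/C=O>>C[C:7]1(C)[N:4]=[N:3][C@H:9](C=O)[C@H:2]1C`. Look first at what sits on the reacting atoms. C7 carries two methyl groups and a double bond to N4, the central nitrogen with the formal positive charge. N3 stands at the end of that chain and bears the formal negative charge. In the other molecule a double bond joins C2 and C9. C2 carries a methyl group, and C9 carries the formyl group, whose carbon-oxygen double bond lies outside the reacting atoms.

Now trace the ends across the arrow. The diazo compound brings three atoms, C7, N4 and N3, and the other molecule brings two, C2 and C9. In the product C7 is bonded to C2 and N3 is bonded to C9, so a ring closes. The product has a five-membered ring, and going round it you meet C7, N4, N3, C9 and C2. Both methyl groups remain on C7, the formyl group remains on C9 next to N3, and the single methyl group remains on C2 next to C7. The formal charges on N4 and N3 are gone from the product as drawn. At the saddle point the reacting atoms form a ring of five atoms, and the formyl group's carbonyl lies s-cis to the reacting C2-C9 double bond.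

Energies are electronic, at B3LYP-D3(BJ)/def2-SVP; the barrier is counted from the complex of the two partners; each number in a solvent rests on single points at the gas-phase geometries and is set against the gas phase; 0.5 kcal/mol or less counts as about the same. For the step as drawn, the calculation finds a barrier of 10.2 kcal/mol in the gas phase. The new bond C7-C2 joins the two carbons that carry methyl groups. With the conductor-like model, acetonitrile lowers the barrier by 0.9 kcal/mol; toluene lowers it by 0.5 kcal/mol: the second counts as about the same as in the gas phase. The other new bond, N3-C9, joins the end nitrogen to the carbon with the formyl group. With SMD, acetonitrile lowers the barrier by 0.6 kcal/mol; toluene lowers it by 0.1 kcal/mol: the second counts as about the same as in the gas phase. For each solvent the two continuum models, the conductor-like one and SMD, give barriers within 0.5 kcal/mol of each other. Charges are IAO charges. The labelled atoms are C7, the carbon with the two methyl groups, N4 and N3, the two nitrogens of the diazo group, and C2 and C9, the two carbons of the alkene; at them C7-C2 forms, N3-C9 forms, C7-N4 drops to a single bond, C2-C9 drops to a single bond, and N4-N3 is drawn double on both sides of the arrow. Signs aside, the labelled atoms bear about as much charge at the transition state as at the reactant end of the path. Of every 100 steps computed alike whose labelled atoms bear about as much charge, signs aside, at the transition state, acetonitrile in the conductor-like model lowers the barrier in 51, leaves it about the same in 33 and raises it in 16: this step is one of the 51 with the lower barrier; in SMD acetonitrile lowers this step's barrier.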